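`C[C:1](=[O:5])[C:4](C1CCC1)=[C:6]=[O:7].FC(F)(F)[CH:3]=[O:2]>>C[C:1]1=[C:4](C2CCC2)[C:6](=[O:7])[O:2][C@@H:3](C(F)(F)F)[O:5]1`

`C[C:1](=[O:5])[C:4](c1ccco1)=[C:6]=[O:7].FC(F)(F)[CH:3]=[O:2]>>C[C:1]1=[C:4](c2ccco2)[C:6](=[O:7])[O:2][C@@H:3](C(F)(F)F)[O:5]1`

The two reactions shown share their class: either one, taken from left to right as drawn, is a [4+2] cycloaddition of an alpha-oxoketene with a carbonyl compound to a 1,3-dioxin-4-one.

The single change between the two reactions is the group on C4: the cyclobutyl member carries a cyclobutyl group there, the 2-furyl member a 2-furyl group. The left-hand side of each reaction holds two molecules. One is the alpha-oxoketene, an open chain in which C1 bears a methyl group and a double bond to O5, while C4 is joined to C1 by a single bond and to C6 by a double bond, and C6 carries O7. The other is an aldehyde whose carbonyl carbon C3 bears a trifluoromethyl group and a double bond to O2; this molecule is the same in both members. The right-hand side of each reaction holds one molecule, a six-membered ring running through O5, C1, C4, C6, O2 and C3. Two bonds are new on that side: O5-C3 forms and C6-O2 forms, and these close the ring. Three double bonds of the left-hand side are gone: O5-C1 drops to a single bond, C4-C6 drops to a single bond, and C3-O2 drops to a single bond. C1-C4 rises to a double bond. The changed group sits directly on C4 on each side: on the left on the atom between C1 and C6, on the right on a ring atom at one end of the double bond C1-C4. C4 itself stands next to C6, one end of the new bond C6-O2.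

Both reaction energies are defined alike: the difference between the separate, relaxed molecules of the two sides, with the left-hand side subtracted; the same structures, those optimised in the gas phase, are used in both media; the level B3LYP-D3(BJ)/def2-SVP and electronic energy are common to the four reaction energies; lower means more negative or less positive, and a lower member is named only where the two differ by more than 1.0 kcal/mol. In the gas phase the reaction energy of the cyclobutyl member is -36.0 kcal/mol and that of the 2-furyl member -38.1 kcal/mol; the 2-furyl member's reaction energy is the lower of the two, by 2.1 kcal/mol. The reaction energies in a conductor-like polarizable continuum model of acetonitrile are -34.9 kcal/mol (the cyclobutyl member) and -36.4 kcal/mol (the 2-furyl member): the 2-furyl member is lower in reaction energy by 1.5 kcal/mol. The difference, the 2-furyl member's reaction energy less the cyclobutyl member's, is itself a reaction energy: that of a formal exchange, the 2-furyl member's reaction run forwards and the cyclobutyl member's run backwards. Putting the conductor-like model of acetonitrile in place of the gas phase shifts the cyclobutyl member's reaction energy by +1.1 kcal/mol and the 2-furyl member's by +1.7 kcal/mol; the difference reads -2.1 kcal/mol in the gas phase and -1.5 kcal/mol in the conductor-like model of acetonitrile and so changes by 0.6 kcal/mol. The count for this class covers 824 pairs built from 468 reactions: signs aside, the median is 1.7 kcal/mol for a reaction energy's shift and 0.5 kcal/mol for a difference's change, and 1.1 kcal/mol bounds the change in eight pairs out of ten; a lower member is named in the gas phase in 551 pairs; in the conductor-like model of acetonitrile that member stays lower in 502, gives way in 1, and the call is too close in 48; that count includes this pair. In the case of one more pair from this class, carry the difference in the gas phase over unchanged; eight times out of ten the difference in the conductor-like model of acetonitrile lies within 1.1 kcal/mol of that; the lower member stays the lower in 502 of 551 pairs that can be ranked; single reaction energies are shifted at least twice as much, 1.7 kcal/mol against 0.5 kcal/mol in the median; the accuracy of the continuum model is not what these counts test. In this pair the difference changes by 0.6 kcal/mol, within the rule's 1.1 kcal/mol; the 2-furyl member stays the lower member, in the gas phase and in the conductor-like model of acetonitrile.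

How often such an estimate holds was counted on some computed cases of the class; for further cases it may hold less often.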